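Find the bonds that have to be made and broken in this reaction, `C/[CH:4]=[CH:9]/[CH2:13][O:1][c:12]1[cH:8][cH:7][c:2](C(F)F)[cH:5][cH:6]1>>C[C@H:4]([CH:9]=[CH2:13])[C@H:8]1[C:12](=[O:1])[CH:6]=[CH:5][C:2](C(F)F)=[CH:7]1`: C8-C4 forms and O1-C13 breaks. The step drawn here, read from left to right, is a Claisen-type [3,3]-sigmatropic rearrangement of an allyl vinyl or allyl aryl ether, sulfide or amine.

What is the starting molecule? It is an ether in which O1 links a four-carbon chain to a benzene ring. Walk along the chain from the oxygen: C13 is a methylene carbon, C9 and C4 are joined by a trans double bond, and C4 carries a methyl group. Now walk around the ring from C12, the carbon that holds O1: you meet C8, C7, C2, C5 and C6, and you are back at C12. The only substituent on the ring is a difluoromethyl group on C2, para to C12. Which ring carbons flank C12? C8 and C6, each bearing a hydrogen, and C8 is the one that takes the new bond.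

What changes in the chain? C13-C9 rises to a double bond, and C9-C4 drops to a single bond. And in the ring? C12-O1 rises to a double bond. C8-C12 drops to a single bond, as does C8-C7, and C12-C6 and C2-C5 drop to single bonds as well. C7-C2 rises to a double bond, and C5-C6 rises to a double bond too.

What is new in the product? You now have a cyclohexadienone with its ketone at C12, and C8 carries a side chain through C4. C4 bears a hydrogen, the methyl group and a vinyl group made of C9 and C13. As drawn, C8 and C4 are both stereocentres.

Barriers from the reactant at its lowest located minimum, in electronic energy, in the gas phase, on geometries optimised at B3LYP-D3(BJ)/def2-SVP. 41.6 kcal/mol at M06-2X/def2-TZVP, 39.9 kcal/mol at ωB97M-V/def2-TZVP: this step's barrier moves by -1.7 kcal/mol between the two. That move has a median of -1.1 kcal/mol in its class (2,091 steps computed alike) and runs from -1.6 kcal/mol to -0.2 kcal/mol in eight of ten: this step lies under the lower end of that span. A next step of this class computed alike: its barrier at M06-2X/def2-TZVP plus the class's median, give or take 0.9 kcal/mol, is what to expect at ωB97M-V/def2-TZVP: it held in eight of ten or more of these steps. On this step itself 41.6 kcal/mol with the median added gives 40.5 kcal/mol, 0.6 kcal/mol from the 39.9 kcal/mol at ωB97M-V/def2-TZVP: within that allowance.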